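Let's start with the drawing: `CC/[N:4]=[C:1](\C)[CH-:7][N+:5]#[C:3]COC>>CC[n:4]1[c:1](C)[cH:7][n:5][c:3]1COC`. Which groups sit on the reacting atoms? N4 carries an ethyl group, and C3 carries a methoxymethyl group. What stands next to them? N4 is double-bonded to C1, which bears a methyl group and is joined to C7. That carbon has one hydrogen and a formal minus charge. N5 has a formal plus charge; it is bonded to C7 on one side and triple-bonded to C3 on the other.

What has to happen? C3-N4 forms. The product has a five-membered ring, made of N4, C1, C7, N5 and C3.

As drawn, from left to right, this step is a ring closure of a C-imidoyl nitrile ylide to an imidazole.

Now you have two open questions. How high is the barrier on the way to that ring, and how far does the number differ from level to level? The saddle point and the minima on both sides were optimised at B3LYP-D3(BJ)/def2-SVP, and every other level you meet here is a single point on those geometries. Here the level is B3LYP-D3(BJ)/def2-SVP in the gas phase, energies are told in electronic energy and a barrier is measured from the reactant at its lowest located minimum, save where something else is named.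

So what does the calculation give at the geometry's own level? The closure of the ring has a 2.0 kcal/mol barrier at B3LYP-D3(BJ)/def2-SVP in the gas phase, in electronic energy, above the reactant at its lowest located minimum. For the whole step it finds a -61.3 kcal/mol reaction energy at B3LYP-D3(BJ)/def2-SVP in the gas phase, in electronic energy, between the reactant and the product, each at its lowest located minimum.

Take PBE0-D3(BJ)/def2-SVP next, which keeps the basis set. Here the step has a 2.0 kcal/mol barrier at PBE0-D3(BJ)/def2-SVP//B3LYP-D3(BJ)/def2-SVP in the gas phase, in electronic energy, above the reactant at its lowest located minimum. The energy of the whole step comes out as a -68.3 kcal/mol reaction energy at PBE0-D3(BJ)/def2-SVP//B3LYP-D3(BJ)/def2-SVP in the gas phase, in electronic energy, between the reactant and the product, each at its lowest located minimum. And the shift? From B3LYP-D3(BJ)/def2-SVP to PBE0-D3(BJ)/def2-SVP//B3LYP-D3(BJ)/def2-SVP the barrier, counted from the reactant at its lowest located minimum, moves by 0.0 kcal/mol: the two values count as about the same; both barriers are in electronic energy in the gas phase.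

Now keep the name of the functional and change the basis set, which brings you to PBE0-D3(BJ)/def2-TZVP. This single point yields a 1.9 kcal/mol barrier at PBE0-D3(BJ)/def2-TZVP//B3LYP-D3(BJ)/def2-SVP in the gas phase, in electronic energy, above the reactant at its lowest located minimum. For the whole step you get a -65.4 kcal/mol reaction energy at PBE0-D3(BJ)/def2-TZVP//B3LYP-D3(BJ)/def2-SVP in the gas phase, in electronic energy, between the reactant and the product, each at its lowest located minimum. What is the shift this time? With B3LYP-D3(BJ)/def2-SVP as the reference, PBE0-D3(BJ)/def2-TZVP//B3LYP-D3(BJ)/def2-SVP moves the barrier, counted from the reactant at its lowest located minimum, by no more than 0.1 kcal/mol, in electronic energy in the gas phase: the two values count as about the same.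

Then keep that basis set and change the functional, and you have ωB97M-V/def2-TZVP. On the same structures the calculation arrives at a 1.3 kcal/mol barrier at ωB97M-V/def2-TZVP//B3LYP-D3(BJ)/def2-SVP in the gas phase, in electronic energy, above the reactant at its lowest located minimum. The whole step stands at a -67.0 kcal/mol reaction energy at ωB97M-V/def2-TZVP//B3LYP-D3(BJ)/def2-SVP in the gas phase, in electronic energy, between the reactant and the product, each at its lowest located minimum. And the shift here? With B3LYP-D3(BJ)/def2-SVP as the reference, ωB97M-V/def2-TZVP//B3LYP-D3(BJ)/def2-SVP moves the barrier, counted from the reactant at its lowest located minimum, by no more than 0.7 kcal/mol, in electronic energy in the gas phase: the two values count as about the same.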